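Notes for later on a pair of ring openings.

Bromo member: `C[C@@H:4]1[N:3]=[N:2][CH2:1][CH:9]=[C:5]1Br>>C/[CH:4]=[C:5](/Br)[CH:9]=[CH2:1].[N:3]#[N:2]`

Cyclopropyl member: `C[C@@H:4]1[N:3]=[N:2][CH2:1][CH:9]=[C:5]1C1CC1>>C/[CH:4]=[C:5](/C1CC1)[CH:9]=[CH2:1].[N:3]#[N:2]`

Taken from left to right as drawn, the one reaction is a retro-Diels-Alder loss of dinitrogen from a 3,6-dihydropyridazine to a diene and so is the other.

The bromo member and the cyclopropyl member share their core. On the left-hand side of each stands one six-membered ring holding two adjacent nitrogens, with a methyl group on the ring. Round the ring: C1, N2, N3, C4, C5, C9, and back to C1. N2-N3 and C5-C9 are the double bonds there, and the methyl group sits on C4. The right-hand side of each has two molecules: an open-chain diene, running C4, C5, C9, C1, and dinitrogen, N2-N3. Gone in both members are C4-N3 and C1-N2, the two ring bonds between carbon and nitrogen. New on the right are double bonds at C4-C5 and C9-C1, and a triple bond at N2-N3, which is double on the left. C5-C9 drops to a single bond. The one change between the members is the group on C5: a bromine atom in the bromo member, a cyclopropyl ring joined through one of its carbons in the cyclopropyl member. On the left that group sits on a carbon of the C5-C9 double bond, next to C4, which loses its bond to N3. On the right it sits on an inner carbon of the diene, the atom shared by C4-C5 and C5-C9.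

Lower means more negative or less positive, and a lower member is named only where the two differ by more than 1.0 kcal/mol; for both members the reaction energy is taken between the separate, relaxed molecules of the two sides, right-hand side less left-hand side; structures are not part of the comparison: reactants and products are the gas-phase ones in both media; the reaction energies compared are electronic ones, from the single level B3LYP-D3(BJ)/def2-SVP.

In the gas phase the reaction energy of the bromo member is -31.2 kcal/mol and that of the cyclopropyl member -30.0 kcal/mol: a difference of 1.2 kcal/mol, and the bromo member lies lower.

The bromo member's reaction energy in a conductor-like polarizable continuum model of toluene amounts to -29.7 kcal/mol, the cyclopropyl member's to -28.1 kcal/mol; the two differ by 1.6 kcal/mol, with the bromo member the lower.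

Run the cyclopropyl member's reaction forwards and the bromo member's backwards, on paper: the energy of that exchange is the cyclopropyl member's reaction energy less the bromo member's.

The bromo member's reaction energy shifts by +1.5 kcal/mol between the gas phase and the conductor-like model of toluene; the cyclopropyl member's shifts by +1.9 kcal/mol; with its sign, the difference is +1.2 kcal/mol before and +1.6 kcal/mol after the change, 0.4 kcal/mol apart.

Within the class (315 counted pairs from 253 reactions), the median sizes are 1.7 kcal/mol for the shift of a reaction energy and 0.2 kcal/mol for the change of a difference; in eight pairs out of ten the change stays at 0.4 kcal/mol or less; 240 pairs can be ranked in the gas phase, and in the conductor-like model of toluene the ranking is unchanged in 233, reversed in none and lost, as too close, in 7; that count includes this pair.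

In the case of one more pair from this class, the difference in the gas phase is kept as the estimate in the conductor-like model of toluene, with 0.4 kcal/mol either way covering eight cases out of ten; the ranking is kept in 233 of 240 ranked pairs; the 0.2 kcal/mol of a difference compares with 1.7 kcal/mol for a reaction energy on its own: at least double; the accuracy of the continuum model is not what these counts test.

In this pair the difference changes by 0.4 kcal/mol, within the rule's 0.4 kcal/mol; the ranking is the same both times: the bromo member lies lower in the gas phase and in the conductor-like model of toluene.

How often such an estimate holds was counted on some computed cases of the class; for further cases it may hold less often.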